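`[F:5][C:3][F:6].CCOC(=O)C(C)(C)[C:2]#[CH:4]`

Bonds to make: C3-C4 and C3-C2, with nothing drawn as breaking, in `[F:5][C:3][F:6].CCOC(=O)C(C)(C)[C:2]#[CH:4]>>CCOC(=O)C(C)(C)[C:2]1=[CH:4][C@@:3]1([F:5])[F:6]`. The step drawn here, read from left to right, is an addition of a singlet carbene to an alkyne (a cyclopropene forms).

Notes on the two molecules. The carbene is a single carbon, C3, carrying only F5 and F6, with no formal charge drawn on it. The other molecule is a terminal alkyne, with C2 and C4 joined by the triple bond. C4 is the end carbon and bears one hydrogen. C2 bears a quaternary carbon, and that carbon holds two methyl groups and the carbonyl carbon of an ethyl ester group.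

Both new bonds end on C3, so this one carbon gets attached to both alkyne carbons. C4-C2 is drawn triple on the left and double on the right. New in the product is a three-membered ring of C2, C3 and C4: C3 is now a ring carbon with four single bonds, two of them to fluorine, and the ring double bond has the hydrogen on C4 and the quaternary carbon on C2.

B3LYP-D3(BJ)/def2-SVP, gas phase, for energies, geometries and harmonic frequencies alike; in this class two molecules meet at the saddle point, and both barriers count from the separated molecules. The energy that vibrations keep at absolute zero, the zero-point energy, differs between starting point and saddle point: that difference is added to the electronic barrier. With zero-point energy the barrier of this step reads 3.1 kcal/mol, in electronic energy 2.4 kcal/mol: they differ by the correction, +0.7 kcal/mol. +0.8 kcal/mol is the median correction over 94 of the class's steps, and +0.6 kcal/mol to +0.9 kcal/mol holds four in five of them; the step told here lies inside that range. With only the electronic barrier of a further step in hand: add 0.8 kcal/mol, keep 0.2 kcal/mol as margin; at least four of five counted steps lay inside. On this step the rule predicts 3.2 kcal/mol, the calculation finds 3.1 kcal/mol, 0.1 kcal/mol away, inside the margin. B3LYP-D3(BJ)/def2-SVP puts this step's electronic barrier too low: on the same geometries ωB97M-V/def2-TZVP gives 9.9 kcal/mol.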